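What happens to this molecule in its single step, and how high is the barrier in front of it?

Look at the groups on the reacting atoms in the reaction as drawn: `C[O:1][CH2:9]/[C:6](C)=N\O>>C[O+:1]=[CH-:9].C/[CH:6]=N/O`. C9 is a methylene carbon: it bears two hydrogens, H9 among them, and stands between O1 and C6. O1 is an ether oxygen, with a methyl group as its other neighbour. C6 bears a methyl group and a double bond to the nitrogen of an oxime group, whose oxygen carries a hydrogen. In this step, as in every member of its class, a carbon-hydrogen bond forms, a carbon-carbon bond breaks, a carbon-hydrogen bond breaks and a carbon-oxygen single bond becomes a double bond; the members are steps that start from one molecule, all from two public data sets and recomputed here. Membership goes by the changing bonds and by which of them share an atom, not by what else the molecule bears; the largest member has 10 non-hydrogen atoms.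

In this molecule, C9-H9 breaks and C6-H9 forms, so H9 ends up on the neighbouring carbon. C9-C6 breaks in the same step, and the reactant becomes two molecules. At the saddle point, three of the four named atoms, C6, C9 and H9, form a ring, and O1 lies outside it. The first product, `[CH-:9]=[O+:1]C`, has a new double bond between O1 and C9; O1 carries a formal positive charge and its methyl group, and C9 carries a formal negative charge and its one remaining hydrogen. The second product, `C/[CH:6]=N/O`, is an oxime in which C6 bears the former H9 in the place of C9.

The two barriers are taken from the minimum at the reactant end of the path; one level serves throughout, B3LYP-D3(BJ)/def2-SVP, for geometries and harmonic frequencies too; free energies are for an ideal gas at 1 atm, 298.15 K; in this class one molecule passes through the saddle point. A free energy of activation holds more than the electronic barrier: the changes in zero-point energy and thermal enthalpy, and the entropy change times minus the temperature. This step has an electronic barrier of 82.7 kcal/mol; in free energy it stands at 77.1 kcal/mol: a correction of -5.6 kcal/mol. -1.2 kcal/mol is the entropy term by itself: translation and nearly all rotation of the single molecule carry through to the saddle point unchanged. 199 of this class's steps give a median correction of -4.2 kcal/mol; their middle four fifths span -6.1 kcal/mol to -3.2 kcal/mol; the step told here lies inside that range. With 4.2 kcal/mol taken off, the electronic barrier met the barrier in free energy within 1.9 kcal/mol in at least four of five counted steps; the same serves for a further step of the class. Tried on this step: 82.7 kcal/mol with 4.2 kcal/mol taken off comes to 78.5 kcal/mol; the calculation gives 77.1 kcal/mol: 1.4 kcal/mol off, inside the margin.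

How often such an estimate holds was counted on some computed cases of the class; for further cases it may hold less often.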